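Read `FC(F)(F)[C:4]([CH:10]=[C:3]=[O:5])=[O:1].Fc1ccc([C:6]#[CH:8])cc1>>Fc1ccc(-[c:6]2[o:1][c:4](C(F)(F)F)[cH:10][c:3](=[O:5])[cH:8]2)cc1` for its bonds: O1-C6 and C3-C8 form, and no bond is drawn as broken. The rest is a change of order. O1-C4 drops to a single bond, C10-C3 drops to a single bond, and C4-C10 rises to a double bond. C6-C8 is a triple bond on the left and a ring bond on the right. The trifluoromethyl group stays on C4 and the fluorophenyl group stays on C6. The step drawn here, read from left to right, is a [4+2] cycloaddition of an alpha-oxoketene with an alkyne to a 4H-pyran-4-one.

What has to be known before anyone quotes a barrier for this step? Which kind of energy is meant? From which zero is it counted? Does the number stay put when either of these changes? To fix the terms, energies are given in electronic energy at ωB97M-V/def2-TZVP//B3LYP-D3(BJ)/def2-SVP in the gas phase, unless something else is named, and a barrier is counted from the separated molecules. The saddle point of this step has a barrier of 14.1 kcal/mol in electronic energy above the separated molecules at ωB97M-V/def2-TZVP//B3LYP-D3(BJ)/def2-SVP in the gas phase.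

What does zero-point vibration do to that number? With this term the step has a barrier of 14.8 kcal/mol in electronic energy with zero-point energy above the separated molecules at ωB97M-V/def2-TZVP//B3LYP-D3(BJ)/def2-SVP in the gas phase. The next question concerns enthalpy. The enthalpy of activation is the difference in heat content between the transition state and the starting point, with vibrational and thermal terms included. The step then has a barrier of 14.7 kcal/mol in enthalpy above the separated molecules at ωB97M-V/def2-TZVP//B3LYP-D3(BJ)/def2-SVP in the gas phase.

And free energy? The harmonic treatment brings a barrier of 26.0 kcal/mol in free energy (harmonic, 1 atm) above the separated molecules at ωB97M-V/def2-TZVP//B3LYP-D3(BJ)/def2-SVP in the gas phase. Does the handling of the low modes matter? The treatment after Grimme brings a barrier of 27.9 kcal/mol in free energy (low modes after Grimme, 1 atm) above the separated molecules at ωB97M-V/def2-TZVP//B3LYP-D3(BJ)/def2-SVP in the gas phase. What of the standard state? The harmonic treatment now comes to a barrier of 24.1 kcal/mol in free energy (harmonic, 1 M) above the separated molecules at ωB97M-V/def2-TZVP//B3LYP-D3(BJ)/def2-SVP in the gas phase. The treatment after Grimme comes to a barrier of 26.0 kcal/mol in free energy (low modes after Grimme, 1 M) above the separated molecules at ωB97M-V/def2-TZVP//B3LYP-D3(BJ)/def2-SVP in the gas phase.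

Every barrier so far starts from the separated molecules. The two partners also form a complex, the minimum at the reactant end of the path, and a sceptic asks what a count from there looks like. In free energy the step has a barrier of 19.7 kcal/mol in free energy (low modes after Grimme, 1 atm) above the complex of the two partners at ωB97M-V/def2-TZVP//B3LYP-D3(BJ)/def2-SVP in the gas phase. In electronic energy it has a barrier of 18.8 kcal/mol in electronic energy above the complex of the two partners at ωB97M-V/def2-TZVP//B3LYP-D3(BJ)/def2-SVP in the gas phase. How far apart do the two zeros lie? Counted from the complex of the two partners the barrier in electronic energy at B3LYP-D3(BJ)/def2-SVP in the gas phase is 7.2 kcal/mol higher than counted from the separated molecules. One caution: in a basis of this size each partner borrows the other's basis functions once the two are close, which lowers the complex and the transition state by a few kcal/mol against the separated molecules (basis-set superposition).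

Where does the step lead? The step shows a -56.6 kcal/mol reaction energy in electronic energy between the minima at the two ends of the path at B3LYP-D3(BJ)/def2-SVP in the gas phase. The step has a -53.0 kcal/mol reaction energy in electronic energy between the minima at the two ends of the path at ωB97M-V/def2-TZVP//B3LYP-D3(BJ)/def2-SVP in the gas phase.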